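`CN(C)C(=O)[C@@]1(C)C[C@@H:5]2[CH:3]=[CH:6][C@H:9]1[C:4](=O)[O:2]2`

Notes to self on this bicyclic adduct. C9 sits next to the quaternary carbon that carries the dimethylamide group and a methyl group, and it is also bonded to C4 and C6. C4 is a carbonyl carbon whose single-bonded oxygen is O2. O2 closes back onto C5, and C5 is bonded to C3 and to a methylene carbon. That methylene carbon is joined to the quaternary carbon, so one bridge runs C5, methylene, quaternary carbon, C9. C3 and C6 are the two ends of the ring double bond, which forms the other bridge between C5 and C9.

The step as drawn: `CN(C)C(=O)[C@@]1(C)C[C@@H:5]2[CH:3]=[CH:6][C@H:9]1[C:4](=O)[O:2]2>>O=[C:4]=[O:2].CN(C)C(=O)[C@@]1(C)C[CH:5]=[CH:3][CH:6]=[CH:9]1`.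

The step drawn here, read from left to right, is a retro-Diels-Alder loss of carbon dioxide from the bicyclic adduct of a 2-pyrone and an alkene.

Two bonds break, C9-C4 and C5-O2. C3-C5 and C9-C6 each rise to a double bond, C6-C3 drops to a single bond, and O2-C4 rises to a double bond.

The forecaster reasoned that the more polar and weaker bond C5-O2 would run ahead of C9-C4. It reasoned that the amide-bearing quaternary carbon beside C9 would slow the departure of C9-C4. The forecaster expected no intermediate because a zwitterion or diradical would lie much higher than the concerted saddle. The forecaster concluded that the path should run in one stage. It thought that the barrier would come from both bonds being partly broken while the diene and carbon dioxide pi systems would be only partly formed. The forecaster judged that the transition state should be central.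

Now the path itself. For the energies, barriers are counted from the minimum at the reactant end of the path; unless something else is named they are given in electronic energy, in the gas phase, at B3LYP-D3(BJ)/def2-SVP. For reading the bonds, the bond orders are of Wiberg's kind, in the IAO basis.

The two bonds to keep an eye on are C9-C4 and C5-O2. At 1% of the stretch of the path in which the bonds change the electronic energy at B3LYP-D3(BJ)/def2-SVP in the gas phase is 5.8 kcal/mol above the minimum at the reactant end of the path, with C9-C4 at 1.53 Å (bond order 0.92), C5-O2 at 1.61 Å (0.82).

Where does the transition state lie? The transition state comes at 51% of the stretch of the path in which the bonds change. The bonds to read there are again C9-C4 and C5-O2: at 51% of the stretch of the path in which the bonds change the electronic energy at B3LYP-D3(BJ)/def2-SVP in the gas phase is 30.5 kcal/mol above the minimum at the reactant end of the path, with C9-C4 at 1.76 Å (bond order 0.61), C5-O2 at 2.23 Å (0.25). The blind forecast that the transition state would be central holds: judged by how far the bond changes have come at the transition state, 53% on average (under 40% early, over 60% late), the transition state is central; the per cent of the stretch says where it lies on the way, which is another measure.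

The climb to this saddle comes out as a barrier in electronic energy above the minimum at the reactant end of the path at ωB97M-V/def2-TZVP//B3LYP-D3(BJ)/def2-SVP in the gas phase that comes to 37.3 kcal/mol. The path's own figure is a barrier in electronic energy above the minimum at the reactant end of the path at B3LYP-D3(BJ)/def2-SVP in the gas phase that comes to 30.5 kcal/mol. The blind forecast of 32.0 kcal/mol for the barrier in electronic energy above the minimum at the reactant end of the path at B3LYP-D3(BJ)/def2-SVP in the gas phase came out 1.5 kcal/mol too high, which counts as a hit.

Do C5-O2 and C9-C4 change together or one after the other? The blind forecast that C5-O2 would change before C9-C4 along the path holds: along the path C5-O2 changes before C9-C4. For C5-O2, C5-O2 reaches half of its change at 37% of the stretch of the path in which the bonds change. For C9-C4, C9-C4 reaches half of its change at 61% of that stretch. At the transition state, C9-C4 is less advanced than C5-O2.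

And the shape of the path? The blind forecast that the path would run in one stage holds: the path has a single stage.

Now the far side of the saddle, on C9-C4 and C5-O2: at 98% of the stretch of the path in which the bonds change the electronic energy at B3LYP-D3(BJ)/def2-SVP in the gas phase is 10.3 kcal/mol above the minimum at the reactant end of the path, with C9-C4 at 2.35 Å (bond order 0.09), C5-O2 at 2.57 Å (0.02).

The point at 98% of that stretch is not the path's end: its energy stands 20.5 kcal/mol above the minimum at the product end of the path. The calculation gives a -10.2 kcal/mol reaction energy in electronic energy between the minima at the two ends of the path at B3LYP-D3(BJ)/def2-SVP in the gas phase.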